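Which bonds change in `CC(=O)[C@@H:1]([O:7][C:9](C)=[O:4])[CH2:5]c1ccccc1>>C[C:9]([OH:4])=[O:7].CC(=O)/[CH:1]=[CH:5]/c1ccccc1`, and how high is the barrier of this step?

At the saddle point the reacting atoms form a ring of six atoms: H5, C5, C1, O7, C9 and O4. As drawn, from left to right, this step is an ester pyrolysis (syn elimination of an acid from a carboxylic or carbonic ester).

The reactant `C[C:9](=[O:4])[O:7][C@@H:1]([CH2:5]c1ccccc1)C(C)=O` is a ketone with an acetate group on the carbon next to its carbonyl group. That carbon is C1, a stereocentre as drawn, and it carries four groups: the acetyl group, one hydrogen, the ester oxygen O7 and C5. C5 is a methylene carbon that joins C1 to a phenyl ring, and one of its two hydrogens is H5. O7 links C1 to C9, the carbonyl carbon of the ester. C9 carries a methyl group and the carbonyl oxygen O4. Read along the bonds, the reacting atoms make a chain: H5 on C5, C5 on C1, C1 on O7, O7 on C9, C9 on O4. Its two ends are H5 and O4.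

Six bonds change in this step. H5-O4 forms and H5-C5 breaks, which moves the hydrogen from carbon to oxygen. C1-O7 breaks, which parts the acetate unit from the carbon chain. C5-C1 rises to a double bond. Within the acetate unit, O7-C9 rises to a double bond and C9-O4 drops to a single bond. The phenyl ring, the acetyl group and the methyl group on C9 stay as drawn.

The products are acetic acid `C[C:9](=[O:7])[OH:4]`, in which O4 bears the former H5 and O7 is the carbonyl oxygen, and `CC(=O)/[CH:1]=[CH:5]/c1ccccc1`. The new double bond of the second product has C1 bearing the acetyl group and one hydrogen, and C5 bearing the phenyl ring and one hydrogen, with the two groups trans as drawn.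

B3LYP-D3(BJ)/def2-SVP, gas phase, for energies, geometries and harmonic frequencies alike; in this class one molecule passes through the saddle point, and both barriers count from the reactant at its lowest located minimum. Vibrations keep half a quantum each even at absolute zero: the zero-point energy; its change on the way to the saddle point goes into the barrier. In electronic energy 45.2 kcal/mol, with zero-point energy 40.8 kcal/mol: this reaction's correction comes to -4.4 kcal/mol. In the 208 reactions counted for this class the median correction is -4.7 kcal/mol, four in five from -5.1 kcal/mol to -4.2 kcal/mol. Among these reactions a correction of -4.7 kcal/mol brought the electronic barrier to the one with zero-point energy, within a margin of 0.5 kcal/mol, in at least four cases in five. Here: 40.5 kcal/mol with the median correction, 40.8 kcal/mol by the calculation: 0.3 kcal/mol apart, inside the margin.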